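`C[C:1](=[CH2:5])[O:3][CH2:6]/[CH:8]=[CH:2]/c1cccc(C#N)c1`

C1 carries a methyl group, is joined to O3, and holds the methylene end C5 by a double bond. O3 is also bonded to the methylene C6, C6 is bonded to C8, and C8 is double-bonded to C2. C2 bears a benzene ring, and that ring has a cyano group in the meta position. We write the whole reaction on the board: `C[C:1](=[CH2:5])[O:3][CH2:6]/[CH:8]=[CH:2]/c1cccc(C#N)c1>>C[C:1]([CH2:5][C@@H:2](c1cccc(C#N)c1)[CH:8]=[CH2:6])=[O:3]`. Reading across, we see that C5-C2 forms and O3-C6 breaks. C1-O3 rises to a double bond and C6-C8 rises to a double bond; C5-C1 drops to a single bond and C8-C2 drops to a single bond. On the right of the arrow, C1 is a carbonyl carbon, and C2 carries the ring, C5 and a vinyl group built from C8 and C6. As drawn, from left to right, this step is a Claisen-type [3,3]-sigmatropic rearrangement of an allyl vinyl or allyl aryl ether, sulfide or amine. We follow the path through a boat transition state: the six atoms of the ring in which the bonds form and break lie roughly as in the boat form of cyclohexane.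

What would one expect from these structures alone? The forecaster reasoned that the boat shape should make the barrier greater than that of a chair. It expected the aryl ring on C2 and the methyl group on C1 to reduce that barrier slightly. The forecaster reasoned that with the aryl ring on C2 the breaking of O3-C6 should run ahead of the forming of C5-C2. The transition state was expected to be central, and the path should run in one stage.

Now to the calculation. The setting, unless another is named: electronic energy, B3LYP-D3(BJ)/def2-SVP, the gas phase, with a barrier measured from the minimum at the reactant end of the path. By bond order is meant the Wiberg bond order in the IAO basis. We keep our eyes on C5-C2 and O3-C6: 24% into the stretch of the path in which the bonds change, the electronic energy at B3LYP-D3(BJ)/def2-SVP in the gas phase stands at 24.7 kcal/mol above the minimum at the reactant end of the path; C5-C2 is 2.59 Å long (bond order 0.11), O3-C6 is 1.77 Å long (0.64).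

Where does the transition state lie? 42% of the stretch of the path in which the bonds change lies before the transition state.

How high does it stand? The calculation gives a barrier of 35.0 kcal/mol in electronic energy above the minimum at the reactant end of the path at ωB97M-V/def2-TZVP//B3LYP-D3(BJ)/def2-SVP in the gas phase. Beside that stands a barrier of 28.6 kcal/mol in electronic energy above the minimum at the reactant end of the path at B3LYP-D3(BJ)/def2-SVP in the gas phase. The blind forecast of 31.0 kcal/mol for the barrier in electronic energy above the minimum at the reactant end of the path at B3LYP-D3(BJ)/def2-SVP in the gas phase was 2.4 kcal/mol too high.

And do C5-C2 and O3-C6 change together or one after the other? O3-C6 has made half of its change by 34% of the stretch of the path in which the bonds change, and C5-C2 has made half of its change by 59% of that stretch. The blind forecast that O3-C6 would change before C5-C2 along the path holds: along the path O3-C6 changes before C5-C2.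

How far have the bonds gone at the saddle point? The blind forecast that the transition state would be central holds: at the transition state the two forming and breaking bonds stand, on average, at 45% of their change in bond order; under 40% counts as early and over 60% as late, so it is central; the per cent of the stretch measures something else, the place on the way. The blind forecast that the path would run in one stage holds: the path runs in one stage.

Back to C5-C2 and O3-C6: 100% into the stretch of the path in which the bonds change, the electronic energy at B3LYP-D3(BJ)/def2-SVP in the gas phase stands at 2.3 kcal/mol above the minimum at the reactant end of the path; C5-C2 is 1.69 Å long (bond order 0.89), O3-C6 is 2.52 Å long (0.02). From the point at 100% of that stretch the energy has 15.5 kcal/mol yet to fall to the minimum at the product end of the path. The step has a -13.2 kcal/mol reaction energy in electronic energy between the minima at the two ends of the path at B3LYP-D3(BJ)/def2-SVP in the gas phase.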